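`CC(C[CH:7](C)C)[C:4](N)=[O:8]`

Which bonds have to be made and broken among C7, C4, O8 and H7 in `CC(C[CH:7](C)C)[C:4](N)=[O:8]>>CC1C[C:7](C)(C)[C:4]1(N)[OH:8]`?

A class here gathers steps in which the same bonds change; in this step a carbon-carbon bond forms, a hydrogen-oxygen bond forms, a carbon-hydrogen bond breaks and a carbon-oxygen double bond becomes a single bond; its fellow members are steps that start from one molecule, from two public data sets, recomputed here. Membership goes by the changing bonds and by which of them share an atom, not by what else the molecule bears; the largest member has 10 non-hydrogen atoms.

What is the starting molecule? It is a primary amide with an open carbon chain. The carbonyl carbon C4 carries the amino group and O8, bound to it by a double bond. Its third neighbour is a methine carbon that bears a methyl group. From this methine carbon a methylene group leads on to C7, a tertiary carbon with two methyl groups and H7.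

How are the reacting atoms placed in the drawing? C7 and C4 are unbonded, with the methylene and methine carbons between them along the chain. O8 sits on C4 and H7 sits on C7.

What happens to each bond? C7-C4 forms and O8-H7 forms. C7-H7 breaks, and C4-O8 drops to a single bond.

What do the reacting atoms make at the saddle point? There C7, C4, O8 and H7 form a ring of four atoms.

What is new in the product? The product is a cyclobutane, with a ring of four carbon atoms. C4 now bears a hydroxyl group beside its amino group, and C7 bears two methyl groups and no hydrogen.

The two barriers told here count from the minimum at the reactant end of the path; in this class one molecule passes through the saddle point; all at B3LYP-D3(BJ)/def2-SVP, geometries and harmonic frequencies too, as an ideal gas at 298.15 K and 1 atm. The Gibbs free energy of activation is the electronic barrier plus the changes in zero-point energy and thermal enthalpy, plus the entropy term, which is minus the temperature times the change in entropy. In electronic energy the barrier is 87.1 kcal/mol, in free energy 83.9 kcal/mol: this step's correction comes to -3.2 kcal/mol. Four in five of 96 counted steps of the class show a correction from -3.3 kcal/mol to -1.1 kcal/mol, median -2.3 kcal/mol; this step's correction lies inside that range. For a further step of the class: its electronic barrier less 2.3 kcal/mol, margin 1.2 kcal/mol: enough in at least four of five counted steps. On this step the rule predicts 84.8 kcal/mol, the calculation finds 83.9 kcal/mol, 0.9 kcal/mol away, inside the margin.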